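`[CH2:5]=[N+:3]=[N-:7].O=C(C(F)(F)F)[C:1]1=[CH:2]CCC1`

Notes on this one, for later. Start with the ring in which the bonds change: the reacting atoms form a ring of five atoms, C5, N3, N7, C1 and C2. The step as drawn is `[CH2:5]=[N+:3]=[N-:7].O=C(C(F)(F)F)[C:1]1=[CH:2]CCC1>>O=C(C(F)(F)F)[C@@:1]12CCC[C@@H:2]1[CH2:5][N:3]=[N:7]2`. The step drawn here, read from left to right, is a 1,3-dipolar cycloaddition of a diazo compound to an alkene.

Reading the left side: C5 is a methylene carbon joined to N3, and N3 is joined to the terminal nitrogen N7. N3 carries the formal positive charge and N7 the formal negative charge. In the other molecule, C1 and C2 are the alkene carbons of a five-membered carbon ring. C2 carries one hydrogen. C1 carries the carbonyl group, and the carbonyl carbon carries the trifluoromethyl group.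

On the right, C1 and C2 still belong to that carbon ring, and they are also members of a second five-membered ring, which contains C5, N3 and N7. The two rings share the bond C2-C1. Two bonds form: C5-C2 and N7-C1. C5-N3 drops to a single bond, and so does C2-C1. At the transition state the carbonyl group on C1 is s-cis, with its oxygen on the same side of its bond to C1 as the double bond C2-C1.

The drawing leaves open where the transition state lies on the path, how high it stands, and how the two new bonds share out their change.

Now the path, from the reactant end. What follows is electronic energy at B3LYP-D3(BJ)/def2-SVP in the gas phase, with each barrier counted from the complex of the two partners, wherever nothing else is named. The bond orders are of Wiberg's kind, in the IAO basis. The pairs to watch are C5 with C2 and N7 with C1. 2% of the way along the stretch of the path in which the bonds change, the electronic energy at B3LYP-D3(BJ)/def2-SVP in the gas phase lies 3.9 kcal/mol above the complex of the two partners; C5-C2 measures 2.62 Å (bond order 0.09), N7-C1 measures 2.81 Å (0.03).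

Where does the transition state lie? The transition state is reached at 31% of the stretch of the path in which the bonds change. How high does it stand? The calculation gives a 10.2 kcal/mol barrier in electronic energy above the complex of the two partners at B3LYP-D3(BJ)/def2-SVP in the gas phase. Beside that number stands a 12.0 kcal/mol barrier in electronic energy above the complex of the two partners at ωB97M-V/def2-TZVP//B3LYP-D3(BJ)/def2-SVP in the gas phase.

How far have the two forming bonds come at that point? At the transition state the two forming bonds stand, on average, at 29% of their change in bond order; under 40% counts as early and over 60% as late, so it is early; the per cent of the stretch measures something else, the place on the way.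

Do C5-C2 and N7-C1 change together or one after the other? Along the path N7-C1 lags behind C5-C2. C5-C2 reaches half of its change at 36% of the stretch of the path in which the bonds change, and N7-C1 reaches half of its change at 66% of that stretch. Along the path the bonds change in one stage.

Look again at the atoms C5, C2, N7 and C1. 74% of the way along the stretch of the path in which the bonds change, the electronic energy at B3LYP-D3(BJ)/def2-SVP in the gas phase lies 10.5 kcal/mol below the complex of the two partners; C5-C2 measures 1.57 Å (bond order 0.94), N7-C1 measures 2.09 Å (0.53). From the point at 74% of that stretch the energy has 13.6 kcal/mol yet to fall to the minimum at the product end of the path. For the step, the calculation finds a -24.1 kcal/mol reaction energy in electronic energy between the minima at the two ends of the path at B3LYP-D3(BJ)/def2-SVP in the gas phase. This step's reaction energy is better taken from ωB97M-V/def2-TZVP, which on the same geometries gives -31.7 kcal/mol.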